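Where on its path does the saddle point lie when this aryl azide adds to cyclopropene, and how does that place stand among steps of its own class?

Let us start at the reactant end of the path, where every bond is still as drawn in the two reactants. The whole reaction, with its reacting atoms labelled, runs `COc1ccc([N:8]=[N+:3]=[N-:4])cc1.C1[CH:5]=[CH:6]1>>COc1ccc([N:8]2[N:3]=[N:4][C@H:6]3C[C@@H:5]23)cc1`.

As drawn, from left to right, this step is a 1,3-dipolar cycloaddition of an azide to an alkene.

Take the azide `COc1ccc([N:8]=[N+:3]=[N-:4])cc1` atom by atom. Its chain holds three nitrogens in a row. N8 is bonded to a carbon of the benzene ring, N3 stands in the middle and carries the formal positive charge, and N4 stands at the end and carries the formal negative charge. Both links of the chain are drawn as double bonds. A methoxy group stands on the benzene ring, on the carbon para to N8.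

The alkene `[CH:6]1=[CH:5]C1` is cyclopropene, a ring of three carbons. C5 and C6 are the two carbons of its double bond. Each bears one hydrogen, and both are bonded to the third ring carbon, a methylene group. Those are all the groups on C5 and C6.

Now read across to the product `COc1ccc([N:8]2[N:3]=[N:4][C@H:6]3C[C@H:5]32)cc1`. Two bonds form in this step, and no bond breaks. N8-C5 forms at one end of the azide chain, and N4-C6 forms at the other. C5-C6 drops to a single bond, and N8-N3 drops to a single bond. N3-N4 is drawn double on both sides of the reaction.

In the product, N8 carries three single bonds: to the benzene ring, to N3 and to C5. The methoxy group stands where it stood, and the formal charges are gone. N4 is bonded to N3 and to C6. C5 and C6 keep their hydrogens and stay bonded to the methylene carbon. The three-membered ring remains in the product and shares C5-C6 with the new ring.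

At the saddle point of this step the reacting atoms N8, N3, N4, C6 and C5 form a ring of five atoms.

Counted from the complex of the two partners, the energies are electronic, at B3LYP-D3(BJ)/def2-SVP in the gas phase; how far a bond has come is measured by the share made of its change in Wiberg bond order from end to end of the path. 14.0 kcal/mol up to the saddle point, -48.6 kcal/mol from end to end of the path. At the saddle point N8-C5 measures 2.24 Å (bond order 0.25) and N4-C6 measures 2.24 Å (bond order 0.28). There the two forming bonds have come 25% of their way on the mean; in its class, 434 steps computed alike, the median is 35% and eight of ten lie between 26% and 39%: this step lies at the lower edge of that span. Halved at the median of their reaction energies, -21.0 kcal/mol, these steps show a median of 34% at the saddle points of the more downhill half and of 37% in the other half: in this class the bonds have come less far at the saddle points of the more downhill steps; this step is of the more downhill half. Beside two other classes computed alike, from the most downhill on, each with its median reaction energy and the median of how far the bonds have come at its saddle points: a 1,3-dipolar cycloaddition of a nitrile oxide to an alkyne, 118 steps: -76.2 kcal/mol, 18%; this step's class, 434 steps: -21.0 kcal/mol, 35%; a [2+2] cycloreversion of a cyclobutanone to a ketene and an alkene, 32 steps: +22.7 kcal/mol, 52%.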